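Before any energy is quoted, what has to happen to the bonds? In `N#[C:9][CH2:6][CH2:4][O:3]O` the cyano carbon C9 is attached to the methylene carbon C6, C6 to the methylene carbon C4, and C4 to the oxygen O3 of the hydroperoxy group. The products are `[CH2:6]=[CH2:4]` and `N#[C:9][O:3]O`. Reading one side against the other, C6-C9 breaks, C4-O3 breaks, and O3-C9 forms. That leaves C4 and C6 with each other alone, and C4-C6 rises to a double bond. The whole change is written `N#[C:9][CH2:6][CH2:4][O:3]O>>[CH2:6]=[CH2:4].N#[C:9][O:3]O`.

What shape does the saddle point have? The four reacting atoms O3, C4, C6 and C9 form a ring of four atoms at the transition state; the cyano group passes from carbon to oxygen across it while the two methylene carbons leave as the alkene.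

A barrier means nothing until one knows how it is counted. The convention is this: barriers are counted from the minimum at the reactant end of the path; unless something else is named they are given in electronic energy, in the gas phase, at B3LYP-D3(BJ)/def2-SVP. The saddle point and the minima on both sides of it were optimised at B3LYP-D3(BJ)/def2-SVP, and each of the other levels is a single point on those structures.

How high is the climb at the geometry's own level, and what remains of it at the far end of the path? The calculation finds a 75.8 kcal/mol barrier in electronic energy above the minimum at the reactant end of the path at B3LYP-D3(BJ)/def2-SVP in the gas phase. For the products it returns a 39.7 kcal/mol reaction energy in electronic energy between the minima at the two ends of the path at B3LYP-D3(BJ)/def2-SVP in the gas phase.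

What part of that barrier belongs to the dispersion term? With the term left out, the same structures yield a 76.4 kcal/mol barrier in electronic energy above the minimum at the reactant end of the path at B3LYP/def2-SVP//B3LYP-D3(BJ)/def2-SVP in the gas phase, and a 38.7 kcal/mol reaction energy in electronic energy between the minima at the two ends of the path at B3LYP/def2-SVP//B3LYP-D3(BJ)/def2-SVP in the gas phase goes with it. As for the difference, at B3LYP-D3(BJ)/def2-SVP, in electronic energy, the D3(BJ) dispersion term moves the barrier, counted from the minimum at the reactant end of the path, by 0.6 kcal/mol, which counts as about the same.

What does the step cost at a level with another functional and another basis set? Computed on the same structures, the step has an 85.9 kcal/mol barrier in electronic energy above the minimum at the reactant end of the path at M06-2X/def2-TZVP//B3LYP-D3(BJ)/def2-SVP in the gas phase. Between the ends of the path this level gives a 41.7 kcal/mol reaction energy in electronic energy between the minima at the two ends of the path at M06-2X/def2-TZVP//B3LYP-D3(BJ)/def2-SVP in the gas phase. For the comparison with the starting value, set against B3LYP-D3(BJ)/def2-SVP, M06-2X/def2-TZVP//B3LYP-D3(BJ)/def2-SVP raises the barrier, counted from the minimum at the reactant end of the path, by 10.0 kcal/mol, both in electronic energy in the gas phase.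

One level remains to be asked. Here the saddle point stands at an 84.2 kcal/mol barrier in electronic energy above the minimum at the reactant end of the path at ωB97M-V/def2-TZVP//B3LYP-D3(BJ)/def2-SVP in the gas phase. The two ends of the path are separated by a 41.2 kcal/mol reaction energy in electronic energy between the minima at the two ends of the path at ωB97M-V/def2-TZVP//B3LYP-D3(BJ)/def2-SVP in the gas phase. How does that barrier stand against the one at the geometry's own level? In the calculation, set against B3LYP-D3(BJ)/def2-SVP, ωB97M-V/def2-TZVP//B3LYP-D3(BJ)/def2-SVP raises the barrier, counted from the minimum at the reactant end of the path, by 8.4 kcal/mol, both in electronic energy in the gas phase.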